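`C[S@:3]([CH2:8][CH3:6])=[N:5]C(=O)OC1CCCC1`

Bonds to track, straight off the drawing: H6-N5 is new, while H6-C6 and C8-S3 are gone, in `C[S@:3]([CH2:8][CH3:6])=[N:5]C(=O)OC1CCCC1>>[CH2:6]=[CH2:8].C[S:3][NH:5]C(=O)OC1CCCC1`. As drawn, from left to right, this step is a syn elimination of a sulfilimine over five centres, the nitrogen taking the beta hydrogen, giving an alkene and a sulfenamide.

Left side, one molecule, the sulfilimine. S3 is a stereocentre as drawn and has three partners: a methyl group, an ethyl group attached through C8, and N5 through a drawn double bond. C8 is a methylene carbon, C6 is the methyl end of the ethyl group, and H6 is one of the three hydrogens on C6. N5 bears no hydrogen on this side; its other partner is a carbonyl carbon, whose second oxygen carries a cyclopentyl group. That cyclopentyl ring has five carbons. Neither side shows a formal charge.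

Right side, two molecules. Ethene consists of C6 and C8 with their four hydrogens, and C6-C8 rises to a double bond. In the sulfenamide, S3 has two partners, the methyl group and N5, and the sulfur-nitrogen bond is drawn single. S3 bears no stereo mark here. H6 passes from C6 to N5, which now has the former H6 and the carbonyl carbon as its partners beside S3.

All energies are electronic energies in the gas phase; each reaction energy is taken between the separate, relaxed molecules of the two sides; both levels are run on one set of geometries, from B3LYP-D3(BJ)/def2-SVP. From B3LYP/def2-SVP to B3LYP-D3(BJ)/def2-SVP this step's reaction energy goes from -12.2 kcal/mol to -5.8 kcal/mol; the shift is +6.4 kcal/mol. Within the class, over 95 counted steps, shifts run from +5.5 kcal/mol to +9.0 kcal/mol in eight cases of ten, with a median of +6.2 kcal/mol; this step, one of those counted, lies inside that span. Given a further step of the class, add 6.2 kcal/mol to its reaction energy at B3LYP/def2-SVP to estimate the one at B3LYP-D3(BJ)/def2-SVP, allowing 2.8 kcal/mol, as far as that span reaches from the median; it is the shift's spread that the margin measures: how near either level comes to the true value is another matter. On this step: -12.2 kcal/mol plus 6.2 kcal/mol gives -6.0 kcal/mol; the calculation at B3LYP-D3(BJ)/def2-SVP has -5.8 kcal/mol; the difference, 0.2 kcal/mol, is inside the margin; the rule aside, 6.4 kcal/mol separates the value at B3LYP/def2-SVP from the value at B3LYP-D3(BJ)/def2-SVP.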